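On seeing `C[C:4]1(N)[C:8](=O)[C:3]2(N)[CH2:1][C:7]12O`, the forecaster thought of two small rings sharing an edge. A four-membered ring built from C4, C8, C3 and C7 is fused along C7-C3 to a three-membered ring that contains C1. C8 is the carbonyl carbon, C3 and C4 each bear an amino group, C4 also bears a methyl group, and C7 bears the hydroxyl group. In the product `C/[C:4](N)=[C:7](\O)[C:8](=O)[C:3](N)=[CH2:1]` no ring remains. C7-C3, C7-C1 and C8-C4 break, and C7-C8 forms. C7-C4 rises to a double bond, as does C3-C1, and the carbonyl carbon C8 stands between the two alkene units.

The forecaster judged the fusion bond to be the weakest link of the skeleton. It reasoned that three breaking bonds set against one forming bond would open the geometry at the saddle point. The amino and hydroxyl groups were thought to stabilise the centres that would develop as the fusion bond stretches. The forecaster expected the opening of both rings and the conjugation of the product to release energy, and it reasoned that this release should pull the saddle point toward the reactant side. It argued that the need to stretch several bonds at once would push the other way, so the position it expected was central. The fusion bond was expected to be well stretched at the saddle point. The ring bond between the carbonyl carbon and the methyl-bearing carbon was expected to be stretched too, though to a smaller degree, since the forecaster thought its cleavage was coupled to the approach of the hydroxyl-bearing carbon to the carbonyl carbon. For the barrier, the forecaster reasoned that the donor groups would help, but that breaking three bonds in one step should still cost real energy.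

Geometry comes before energy. The optimised reactant has C7-C3 measuring 1.65 Å at the reactant end of the path, and the saddle point shows C7-C3 measuring 2.17 Å at the transition state. On this distance, the forecast of 2.15 Å for C7-C3 was 0.02 Å too short, which counts as a hit. The second bond of C7 within the three-membered ring starts with C7-C1 measuring 1.47 Å at the reactant end of the path and arrives at C7-C1 measuring 2.46 Å at the transition state. The ring bond next to the carbonyl group is the next to ask about. The calculation finds C8-C4 measuring 1.56 Å at the reactant end of the path and C8-C4 measuring 1.59 Å at the transition state. The forecast of 1.95 Å for C8-C4 was 0.36 Å too long. The new bond is already present in the saddle-point geometry, with C7-C8 measuring 1.53 Å, against C7-C8 measuring 1.45 Å at the product end of the path.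

How far has each bond come, counted in bond order? A word on definitions: the charges are IAO charges and the bond orders are of Wiberg's kind, in the IAO basis, at B3LYP-D3(BJ)/def2-SVP. Of the two bonds of the three-membered ring that open, C7-C3 has made 81% of its change in bond order at the transition state, and C7-C1 has made 74% of its change in bond order. For the new bond, C7-C8 has made 69% of its change in bond order. For the remaining ring bond, C8-C4 has made 13% of its change in bond order, and at the transition state, C8-C4 is less advanced than C7-C8. The alkene end made of C3 and C1 carries a bond order of 1.48 for C3-C1 at the transition state, while the other future double bond has a bond order of 0.96 for C7-C4. The charge on the methylene carbon goes from C1 with a charge of -0.26 e at the reactant end of the path to C1 with a charge of -0.42 e at the transition state. Over the whole set, the four forming and breaking bonds have made 59% of their change in bond order on average, and the computed structure has a synchronicity of 0.74 at the transition state. As to where on the path the saddle point lies, the blind forecast that the transition state would be central holds: the saddle point is central.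

The energies remain, and their convention is stated once: what follows is electronic energy at ωB97M-V/def2-TZVP on geometries from B3LYP-D3(BJ)/def2-SVP in the gas phase wherever nothing else is named, with each barrier counted from the minimum at the reactant end of the path. Between the two ends the calculation gives a -19.0 kcal/mol reaction energy in electronic energy between the minima at the two ends of the path at ωB97M-V/def2-TZVP//B3LYP-D3(BJ)/def2-SVP in the gas phase. The climb to the saddle point comes out as a 76.2 kcal/mol barrier in electronic energy above the minimum at the reactant end of the path at ωB97M-V/def2-TZVP//B3LYP-D3(BJ)/def2-SVP in the gas phase. Set against that figure, the blind forecast of 38.0 kcal/mol for the barrier in electronic energy above the minimum at the reactant end of the path at ωB97M-V/def2-TZVP//B3LYP-D3(BJ)/def2-SVP in the gas phase was 38.2 kcal/mol too low.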